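What does it cost to stitch these two molecules into one new five-membered ring? The step as drawn is `CC[N+:2](=[CH2:4])[O-:1].C1COC(C[C:8]#[CH:6])O1>>CC[N:2]1[CH2:4][C:8](CC2OCCO2)=[CH:6][O:1]1`.

The step drawn here, read from left to right, is a 1,3-dipolar cycloaddition of a nitrone to an alkyne.

Partner A is `[CH2:4]=[N+:2]([O-:1])CC`, which bears O1, N2 and C4, and partner B is `[CH:6]#[C:8]CC1OCCO1`, which bears C6 and C8.

Which atoms are in play? In partner A, N2 carries the positive formal charge and an ethyl group. It is doubly bonded to C4, a methylene end, and singly bonded to O1, which carries the negative formal charge. In partner B, C6 and C8 are the two ends of the triple bond. C6 bears a hydrogen, and C8 bears a methylene group that leads to a saturated ring with two oxygen atoms.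

Which bonds change? Two bonds form, C4-C8 and O1-C6, and the new ring runs through O1, N2, C4, C8 and C6. C4-N2 drops to a single bond, and C8-C6 ends as a double bond.

Does the path pass through an intermediate on the way? The path runs in one stage.

How long are the forming bonds at the saddle point? The optimised structure has 2.19 Å for C4-C8 and 2.12 Å for O1-C6 at the transition state. The product has a C4-C8 distance of 1.51 Å at the product end of the path and an O1-C6 distance of 1.36 Å.

How far has each bond travelled? Here, by bond order is meant the Wiberg bond order in the IAO basis, by charge the IAO charge, at B3LYP-D3(BJ)/def2-SVP. The transition state carries a C4-C8 bond order of 0.34 at the transition state and an O1-C6 bond order of 0.32. C4-C8 has covered 34% of the way to its product bond order, and O1-C6 has covered 29% of the way to its product bond order. C4-C8 and O1-C6 are about equally far along at the transition state. The bonds that the partners bring along stand at a C4-N2 bond order of 1.41 at the transition state and a C8-C6 bond order of 2.50. This is an early transition state.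

Does charge pass between the partners at that point? Partner A has given up 0.04 e of charge at the transition state, and partner B has taken up 0.04 e of charge at the transition state.

What does it cost to bend each partner into shape? For the energies, what follows is enthalpy at ωB97M-V/def2-TZVP on geometries from B3LYP-D3(BJ)/def2-SVP in the gas phase, with each barrier counted from the separated molecules, wherever nothing else is named. The electronic distortion energy of partner A at B3LYP-D3(BJ)/def2-SVP in the gas phase, 14.1 kcal/mol, is larger than that of partner B, 11.7 kcal/mol. Against that cost stands an electronic interaction energy of -18.1 kcal/mol between the two distorted partners at the transition state at B3LYP-D3(BJ)/def2-SVP in the gas phase. The 14.1 kcal/mol of electronic energy to distort partner A, the 11.7 kcal/mol of electronic energy to distort partner B and the electronic interaction energy of -18.1 kcal/mol between them add up to the barrier of 7.7 kcal/mol in electronic energy above the separated molecules at B3LYP-D3(BJ)/def2-SVP in the gas phase.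

How high is the climb from the separated molecules? The calculation gives a 14.3 kcal/mol barrier in enthalpy above the separated molecules at ωB97M-V/def2-TZVP//B3LYP-D3(BJ)/def2-SVP in the gas phase.

Where does the step end? The new ring closes with a reaction energy that comes to -46.1 kcal/mol in enthalpy between the separate, relaxed molecules of the two sides at ωB97M-V/def2-TZVP//B3LYP-D3(BJ)/def2-SVP in the gas phase.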